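`C[C:2](=O)[O:4]/[CH:6]=[C:8](/CC#N)[C:3](C)=[O:1]>>C[C:2](=O)[O:1]/[C:3](C)=[C:8](/CC#N)[CH:6]=[O:4]`

`C[Si](C)(C)/[C:8](=[CH:6]/[O:4][C:2](C)=O)[C:3](C)=[O:1]>>C[Si](C)(C)/[C:8]([CH:6]=[O:4])=[C:3](\C)[O:1][C:2](C)=O`

One class holds both reactions shown: taken from left to right as drawn, either one is a 1,5-shift of an acyl group between the two oxygens of an enol ester of a 1,3-dicarbonyl compound.

In the cyanomethyl member and the trimethylsilyl member alike, an acetyl group with its carbonyl carbon C2 is bonded to an oxygen on both sides, and a chain of three carbons, C3, C8 and C6, runs between O1 and O4, with a methyl group on C3 and a hydrogen on C6. On the left-hand side of each reaction stands an enol ester that is also a ketone: the acetyl group sits on O4, and C3 with O1 is the ketone. On the right-hand side stands an enol ester that is also an aldehyde: the acetyl group sits on O1, and C6 with O4 is the aldehyde. The right-hand side has the new O1-C2 bond, and the O4-C2 bond is gone. C3-C8 and C6-O4 each rise to a double bond; O1-C3 and C8-C6 each drop to a single bond. The one changed group sits on C8, an atom whose bonds change, on both sides: a methylene carbon bearing a cyano group in the cyanomethyl member, a silicon atom bearing three methyl groups in the trimethylsilyl member. C2 stands three bonds from C8 on each side.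

For both members the reaction energy is taken between the reactant and the product, each at its lowest located minimum, right-hand side less left-hand side; a difference of 1.0 kcal/mol or less is too close to call; above that, the lower reaction energy is the more negative or less positive one; neither the level nor the medium changes: each number is a reaction energy at B3LYP-D3(BJ)/def2-SVP in the gas phase; the same structures, optimised at B3LYP-D3(BJ)/def2-SVP, are used for both kinds of energy, and the harmonic frequencies come from that level; zero-point correction means adding, for each molecule, the energy that its harmonic vibrations keep at absolute zero.

The cyanomethyl member has a reaction energy of 3.8 kcal/mol in electronic energy, the trimethylsilyl member one of 7.9 kcal/mol; the cyanomethyl member's reaction energy is the lower of the two, by 4.1 kcal/mol.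

In the zero-point-corrected energy, 3.5 kcal/mol is computed as the reaction energy of the cyanomethyl member, 7.5 kcal/mol as that of the trimethylsilyl member; the difference comes to 4.0 kcal/mol, and the lower value belongs to the cyanomethyl member.

On paper, the trimethylsilyl member's reaction forwards and the cyanomethyl member's backwards add up to an exchange, whose energy is the trimethylsilyl member's reaction energy less the cyanomethyl member's.

The shifts from electronic energy to the zero-point-corrected energy are -0.3 kcal/mol (the cyanomethyl member) and -0.4 kcal/mol (the trimethylsilyl member); the difference between the two changes by 0.1 kcal/mol, from +4.1 kcal/mol to +4.0 kcal/mol.

From 224 reactions of this class 294 pairs were formed and counted: this change of the kind of energy shifts a reaction energy by 0.3 kcal/mol and the difference within a pair by 0.1 kcal/mol, median sizes; in eight pairs out of ten the difference changes by at most 0.3 kcal/mol; 76 pairs can be ranked in electronic energy, and in the zero-point-corrected energy the ranking is unchanged in 69, reversed in none and lost, as too close, in 7; that count includes this pair.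

For one more pair from the class, take the difference in the zero-point-corrected energy to be its value in electronic energy: within 0.3 kcal/mol of that value eight times out of ten; the lower member stays the lower in 69 of 76 pairs that can be ranked; single reaction energies are shifted at least twice as much, 0.3 kcal/mol against 0.1 kcal/mol in the median; whether the harmonic treatment is right in itself, these counts do not say.

The rule, applied to this pair, misses by 0.1 kcal/mol, within the 0.3 kcal/mol allowed; the cyanomethyl member stays the lower member, in electronic energy and in the zero-point-corrected energy.

How often such an estimate holds was counted on some computed cases of the class; for further cases it may hold less often.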